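At the reactant end of the path stand the two molecules of `CC(=O)[N-:7][N+:8](C)=[CH2:4].Fc1cccc([C:2]#[CH:3])c1>>CC(=O)[N:7]1[N:8](C)[CH2:4][CH:3]=[C:2]1c1cccc(F)c1`. One molecule is `CC(=O)[N-:7][N+:8](C)=[CH2:4]`. An acetyl group sits on N7, which carries the formal negative charge. N7 is bonded to N8, which carries the formal positive charge and a methyl group, and N8 is double-bonded to the methylene carbon C4. The other molecule is `Fc1cccc([C:2]#[CH:3])c1`. C3 carries one hydrogen and is triple-bonded to C2, and C2 carries a benzene ring with fluorine in the meta position. C4 and C3 share no bond at this end of the path, and neither do N7 and C2.

As drawn, from left to right, this step is a 1,3-dipolar cycloaddition of an azomethine imine to an alkyne.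

The drawing fixes what has to change. Two bonds form, C4-C3 and N7-C2, and they join the two molecules. C4-N8 drops to a single bond. In the drawn product N8 has three single bonds, to the methyl group, to N7 and to C4, and the formal charges are gone. C3 and C2 are joined there by a double bond. The product as drawn holds a five-membered ring of two nitrogens and three carbons. The course of these changes is what the drawing leaves open.

For the numbers that now come in, energies are given in electronic energy at B3LYP-D3(BJ)/def2-SVP in the gas phase and a barrier is counted from the complex of the two partners, unless something else is named. Likewise, by bond order is meant the Wiberg bond order in the IAO basis, by charge the IAO charge. The atoms to look at are C4 and C3 on one side, N7 and C2 on the other. The point at 24% of the stretch of the path in which the bonds change has an electronic energy at B3LYP-D3(BJ)/def2-SVP in the gas phase of 11.3 kcal/mol above the complex of the two partners, with 2.20 Å for C4-C3 (bond order 0.29), 2.59 Å for N7-C2 (0.13).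

Where does the transition state lie? The transition state lies at 27% of the stretch of the path in which the bonds change. The calculation has the climb to this saddle point at a barrier of 11.5 kcal/mol above the complex of the two partners, in electronic energy at B3LYP-D3(BJ)/def2-SVP in the gas phase. Beside it stands a barrier of 15.5 kcal/mol above the complex of the two partners, in electronic energy at ωB97M-V/def2-TZVP//B3LYP-D3(BJ)/def2-SVP in the gas phase.

How far have the bond changes come at this saddle point? Judged by how far the bond changes have come at the transition state, 24% on average (under 40% early, over 60% late), the transition state is early; the per cent of the stretch says where it lies on the way, which is another measure.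

Which of the two new bonds has come further there? C4-C3 is further along than N7-C2 at the transition state.

Do the two bonds change together or one after the other? Along the path N7-C2 lags behind C4-C3. In the calculation, C4-C3 reaches half of its change at 35% of the stretch of the path in which the bonds change, and N7-C2 reaches half of its change at 69% of that stretch. The path runs in one stage.

The atoms to look at now are N7 and C2. The point at 49% of the stretch of the path in which the bonds change has an electronic energy at B3LYP-D3(BJ)/def2-SVP in the gas phase of 1.8 kcal/mol above the complex of the two partners, with 1.70 Å for C4-C3 (bond order 0.80), 2.41 Å for N7-C2 (0.32). At 49% of that stretch the path is not yet at its end: the energy there lies 55.3 kcal/mol above the minimum at the product end of the path. The step comes with a reaction energy of -53.5 kcal/mol between the minima at the two ends of the path, in electronic energy at B3LYP-D3(BJ)/def2-SVP in the gas phase.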